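`[Pd:1]<-1(<-[C:6]2N(C=CN2C(C)C)C(C)C)([Br:5])(<-[CH2:2]=[CH:4]1C(=O)OC)[c:3]1cc(c(cc1)Cl)NC(N[C@@H](c1ccccc1)C)=O`

Start with what you find on both sides of this step: the urea arm with its chiral phenylethyl group, the chlorine on the aryl ring and the methyl ester all ride through unchanged, and the metal keeps its ligand atoms C6 and Br5. Here is the step: `[Pd:1]<-1(<-[C:6]2N(C=CN2C(C)C)C(C)C)([Br:5])(<-[CH2:2]=[CH:4]1C(=O)OC)[c:3]1cc(c(cc1)Cl)NC(N[C@@H](c1ccccc1)C)=O>>[Pd:1]1<-2(<-[cH]3cc(c(NC(N[C@@H](c4ccccc4)C)=O)c[c:3]32[CH2:2][C@@H:4]1C(=O)OC)Cl)(<-[C:6]1N(C(C)C)C=CN1C(C)C)[Br:5]`. Arrows mark ligand atoms that lend electrons to the metal, and neighbouring carbons with arrows are held side-on as one unit. Both energies and geometries were taken from a neural network potential, OrbMol v2. What sits on the metal? At the start Pd1 holds a diisopropyl imidazolylidene carbene and bromide. The alkene C2-C4 and the aryl carbon C3 complete the set, and the ester sits on C4. The change drawn is an insertion of an alkene into a bond between palladium and an aryl carbon. As drawn, C3-C2 forms, Pd1-C2 breaks and Pd1-C3 loosens. In the end form, C2 is a methylene group between C4 and C3, and C4 carries both the ester and Pd1. Where do the ligands stand? At the start C3 stands across Pd1 from Br5, at the end C4 from C6, and no rearranged form was examined. At the start the alkene already lies near the plane of the other ligands, and the cost of turning it from an upright form is not counted. And what becomes of the aryl ring? At the end the ring that moved is held side-on by Pd1, through C3 and a neighbouring carbon, drawn as two arrows.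

The forecaster saw the drawing, the kind of step, the method and a note on the starting form, and no number. The forecaster judged that the alkene, cis to C3, needed little reorganisation before the new bond formed. The carbene opposite the alkene, a strong donor, was thought to weaken the hold on C2 and C4 and to favour slippage. The ester made the alkene a good acceptor, so the aryl group was taken to migrate to the unsubstituted terminus C2 while the metal stayed on C4. Against that help stood a neutral complex with bromide still bound, its metal less electrophilic than in a charged analogue, and the forecaster settled on a barrier of middling height. The saddle point was pictured as a compact cyclic arrangement in which the metal kept substantial contact with the ipso carbon as it migrated. The forecaster reasoned that trading a metal-aryl bond and an alkene pi bond for a carbon-carbon sigma bond and a metal-alkyl bond was clearly downhill, with side-on contact from the aryl ring partly filling the vacant site, though more weakly than the lost alkene had. It judged that the remote urea and chiral arm had only minor effects.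

Now set that forecast beside the calculation, one bond at a time. C3-C2 goes from 2.72 Å through 1.98 Å at the saddle point to 1.52 Å. The forecast of 2.02 Å for C3-C2 at the transition state lay 0.04 Å too long. What happens at the carbon that moves? Pd1-C3 is 2.02 Å in the first minimum and 2.09 Å in the transition structure. On Pd1-C3 in the transition state the forecaster offered 2.11 Å, which is 0.02 Å too long. And the alkene terminus? Pd1-C2 is 2.31 Å in the first minimum, 2.29 Å at the saddle and 2.73 Å in the second minimum. Pd1-C4 is 2.12 Å at the saddle point and 2.08 Å in the second minimum. In the first minimum C4-C2 is 1.36 Å, at the saddle point 1.42 Å, in the second minimum 1.52 Å. In the first minimum Pd1-Br5 is 2.54 Å, at the saddle point 2.47 Å, in the second minimum 2.44 Å.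

OrbMol v2 approximates ωB97M-V/def2-TZVPD; a small network trained at that level on similar steps corrected the electronic energies. With that in mind, turn to the energies. Barriers count from the starting form, as gas-phase electronic energy, save where noted. From there you meet a climb of 12.4 kcal/mol in electronic energy to the saddle point. A single initial conformer stands behind the barrier. On the barrier in electronic energy the forecaster named 15.0 kcal/mol, which is 2.6 kcal/mol too high. The step ends 12.4 kcal/mol below its start in electronic energy. For end minus start in electronic energy the guess came to -13.0 kcal/mol, 0.6 kcal/mol too low. You can also read off a barrier that comes to 24.8 kcal/mol in electronic energy for the way back. The thermal terms were taken from the potential without the correction. On that footing the step carries an activation barrier of 13.2 kcal/mol in free energy (298 K, one atmosphere, Grimme's treatment of low modes). In free energy at 298 K the end lies at -10.8 kcal/mol against the start.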